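`C1C[N+:1]([O-:8])=[CH:5]C1.C[C:9](C)=[CH2:2]`

The bonds at issue, C5-C9 and O8-C2, are read from the drawn reaction `C1C[N+:1]([O-:8])=[CH:5]C1.C[C:9](C)=[CH2:2]>>C[C:9]1(C)[C@@H:5]2CCC[N:1]2[O:8][CH2:2]1`. As drawn, from left to right, this step is a 1,3-dipolar cycloaddition of a nitrone to an alkene. The nitrone is a five-membered ring of N1, C5 and three methylene carbons. N1 carries the formal positive charge, its oxygen O8 carries the formal negative charge, and C5, double-bonded to N1, bears one hydrogen. In the alkene, C9 holds two methyl groups and is double-bonded to the methylene end C2. C5-C9 forms between the nitrone carbon and the alkene carbon with the methyl groups, and O8-C2 forms between the nitrone oxygen and the methylene end. C5-N1 drops to a single bond, and C9-C2 drops to a single bond. No bond is drawn as broken, and the product carries no formal charges. The product has two five-membered rings sharing C5-N1, the new one made up of N1, O8, C2, C9 and C5. C5 is now a stereocentre, drawn in one configuration. Every structure stays as optimised in the gas phase; a solvent model changes the energy alone; the zero of every barrier is the separated molecules; all barriers rest on electronic energies from B3LYP-D3(BJ)/def2-SVP. For this step a barrier of 12.6 kcal/mol in the gas phase stands beside one of 14.5 kcal/mol in a conductor-like polarizable continuum model of toluene, and the shift is +1.9 kcal/mol. With 489 steps of this class counted, this change of medium moves the barrier by +1.6 kcal/mol in the median; +0.9 kcal/mol to +2.4 kcal/mol covers eight of ten steps; this step belongs to those counted and lies within that span. If a further step of this class is in question, the class's rule gives that step's barrier in the conductor-like model of toluene as the one in the gas phase plus 1.6 kcal/mol, plus or minus 0.8 kcal/mol, the farthest that the span runs from its median; such a margin leaves the continuum model's own error aside. This step's barrier by the rule is 12.6 kcal/mol plus 1.6 kcal/mol, which is 14.2 kcal/mol; in the conductor-like model of toluene the calculation finds 14.5 kcal/mol; the gap, 0.3 kcal/mol, lies inside the margin; without the 1.6 kcal/mol of the rule the gap is 1.9 kcal/mol.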